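`[N-:7]=[N+:9]=[O:3].COB(OC)[CH:8]=[CH2:5]`

One change between the two reactions: the group on C8 is dimethoxyboryl in one member and tert-butyl in the other. With atoms labelled, the dimethoxyboryl member runs `[N-:7]=[N+:9]=[O:3].COB(OC)[CH:8]=[CH2:5]>>COB(OC)[C@@H:8]1[O:3][N:9]=[N:7][CH2:5]1`. The tert-butyl member runs `[N-:7]=[N+:9]=[O:3].CC(C)(C)[CH:8]=[CH2:5]>>CC(C)(C)[C@H:8]1[O:3][N:9]=[N:7][CH2:5]1`. The partner in both is `[N-:7]=[N+:9]=[O:3]`, a chain of three atoms with N9 in the middle, O3 at one end and N7 at the other.

Reading the drawings: two bonds form, O3-C8 at the carbon with the group and N7-C5 at the methylene end. O3-N9 drops to a single bond, C8-C5 drops to a single bond, and the product has a five-membered ring. The varied group sits directly on an atom that gains a bond: C8. C5, which gains the other bond, is next to it.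

Open questions. What does the swap do to the barrier? At the saddle point, does the swap show up in the bond at C8, in the bond at C5, or in both? Where does each reaction end?

Conventions for these notes: the level is ωB97M-V/def2-TZVP//B3LYP-D3(BJ)/def2-SVP in the gas phase, the energies are given in electronic energy and a barrier is counted from the separated molecules, unless something else is named. In the calculation, going from the tert-butyl member to the dimethoxyboryl member lowers the barrier in electronic energy above the separated molecules at ωB97M-V/def2-TZVP//B3LYP-D3(BJ)/def2-SVP in the gas phase by 1.4 kcal/mol, from 27.3 kcal/mol to 25.9 kcal/mol.

Now the transition states, where the reacting atoms form a ring of five atoms in each member. A note on terms: by bond order is meant the Wiberg bond order in the IAO basis, at B3LYP-D3(BJ)/def2-SVP. The bond to ask about next is O3-C8: its carbon carries the group. The optimised dimethoxyboryl structure has O3-C8 at 2.14 Å and N7-C5 at 1.94 Å at the transition state of the dimethoxyboryl member, and the tert-butyl one has O3-C8 at 2.14 Å and N7-C5 at 2.00 Å at the transition state of the tert-butyl member. Across the pair, the two members are about the same in the O3-C8 distance, the share of its change in bond order that O3-C8 has made and the share of its change in bond order that N7-C5 has made, all at the transition state.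

That leaves N7-C5, on the methylene end. For this bond, N7-C5 at the transition state of the tert-butyl member, 2.00 Å, is longer than that bond at the transition state of the dimethoxyboryl member, 1.94 Å.

Where does each step end? The calculation has it that the reaction energy in electronic energy between the separate, relaxed molecules of the two sides at ωB97M-V/def2-TZVP//B3LYP-D3(BJ)/def2-SVP in the gas phase for the dimethoxyboryl member, -10.1 kcal/mol, is higher than that for the tert-butyl member, -14.7 kcal/mol.

As a second look at the barrier, the barrier in electronic energy above the separated molecules at B3LYP-D3(BJ)/def2-SVP in the gas phase for the dimethoxyboryl member, 20.1 kcal/mol, is lower than that for the tert-butyl member, 21.6 kcal/mol.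

Does a bond length at the transition state go along with the barrier in this pair?

In this pair the lower barrier in electronic energy above the separated molecules at ωB97M-V/def2-TZVP//B3LYP-D3(BJ)/def2-SVP in the gas phase goes with the shorter N7-C5 distance at the transition state.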